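`FC(F)(F)[C:5]1=[C:8](c2ccco2)[C:1](=[O:7])[C:4](=[O:2])[O:9]1`

O9-C4 and C4-C1 are the two bonds that break in `FC(F)(F)[C:5]1=[C:8](c2ccco2)[C:1](=[O:7])[C:4](=[O:2])[O:9]1>>[O+:2]#[C-:4].FC(F)(F)[C:5](=[O:9])[C:8](c1ccco1)=[C:1]=[O:7]`. The step drawn here, read from left to right, is a loss of carbon monoxide from a furan-2,3-dione to an alpha-oxoketene.

What do the structures themselves tell? The reactant holds a five-membered ring of C5, C8, C1, C4 and O9, with the trifluoromethyl group on C5 and the furan ring on C8. C4 leaves the ring with O2 as carbon monoxide, and the remaining atoms open into a chain. In the drawn products, O9-C5 rises to a double bond, C1-C8 rises to a double bond, C4-O2 rises to a triple bond, and C8-C5 drops to a single bond.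

That leaves two open questions: how high is the saddle point between these two sides, and how far does the number differ from level to level? The saddle point and the minima on both sides were optimised at B3LYP-D3(BJ)/def2-SVP, and every other level here is a single point on those structures. The level is B3LYP-D3(BJ)/def2-SVP in the gas phase and the energies are given in electronic energy, unless something else is named; a barrier is counted from the reactant at its lowest located minimum.

What does the level of the optimisation itself say? The calculation gives a 30.9 kcal/mol barrier in electronic energy above the reactant at its lowest located minimum at B3LYP-D3(BJ)/def2-SVP in the gas phase. Between the two sides stands a 20.0 kcal/mol reaction energy in electronic energy between the separate, relaxed molecules of the two sides at B3LYP-D3(BJ)/def2-SVP in the gas phase.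

What does B3LYP/def2-SVP make of these structures? Its single point yields a 31.4 kcal/mol barrier in electronic energy above the reactant at its lowest located minimum at B3LYP/def2-SVP//B3LYP-D3(BJ)/def2-SVP in the gas phase. For the two sides it has a 16.9 kcal/mol reaction energy in electronic energy between the separate, relaxed molecules of the two sides at B3LYP/def2-SVP//B3LYP-D3(BJ)/def2-SVP in the gas phase. Set against B3LYP-D3(BJ)/def2-SVP, B3LYP/def2-SVP//B3LYP-D3(BJ)/def2-SVP moves the barrier, counted from the reactant at its lowest located minimum, by 0.5 kcal/mol, which counts as about the same, both in electronic energy in the gas phase.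

The next question goes to M06-2X/6-31G(d): what stands there? Its single point yields a 31.6 kcal/mol barrier in electronic energy above the reactant at its lowest located minimum at M06-2X/6-31G(d)//B3LYP-D3(BJ)/def2-SVP in the gas phase. The two sides come out with a 17.6 kcal/mol reaction energy in electronic energy between the separate, relaxed molecules of the two sides at M06-2X/6-31G(d)//B3LYP-D3(BJ)/def2-SVP in the gas phase. Set against B3LYP-D3(BJ)/def2-SVP, M06-2X/6-31G(d)//B3LYP-D3(BJ)/def2-SVP moves the barrier, counted from the reactant at its lowest located minimum, by 0.7 kcal/mol, which counts as about the same, both in electronic energy in the gas phase.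

And what of ωB97X-D/def2-TZVP, the remaining level? Here the computed result is a 30.8 kcal/mol barrier in electronic energy above the reactant at its lowest located minimum at ωB97X-D/def2-TZVP//B3LYP-D3(BJ)/def2-SVP in the gas phase. For the two sides this single point has a 14.2 kcal/mol reaction energy in electronic energy between the separate, relaxed molecules of the two sides at ωB97X-D/def2-TZVP//B3LYP-D3(BJ)/def2-SVP in the gas phase. Set against B3LYP-D3(BJ)/def2-SVP, ωB97X-D/def2-TZVP//B3LYP-D3(BJ)/def2-SVP moves the barrier, counted from the reactant at its lowest located minimum, by 0.1 kcal/mol, which counts as about the same, both in electronic energy in the gas phase.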